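Exam question: for the step `C[C:5](=[CH2:7])[C-:4](Br)[N+:9](C)=[CH2:3]>>C[C:5]1=[C:4](Br)[N:9](C)[CH2:3][CH2:7]1`, what happens to the bonds, and how high is its barrier at each of three levels of theory?

C3-C7 is the bond to be made, and it joins the two methylene ends of the reactant. No bond breaks as drawn, and the remaining changes lie in the bonds between the heavy atoms of the chain. N9-C3 drops to a single bond. C5-C7 drops to a single bond as well. C4-C5 rises to a double bond. The reactant carries a formal negative charge on C4 and a formal positive charge on N9, and the product `C[C:5]1=[C:4](Br)[N:9](C)[CH2:3][CH2:7]1` carries neither. That product has a ring of five atoms, N9, C3, C7, C5 and C4, with the bromine on C4 and a methyl group on each of N9 and C5.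

The step drawn here, read from left to right, is a 1,5-electrocyclisation of a C-vinyl azomethine ylide.

The saddle point and the minima on both sides were optimised at B3LYP-D3(BJ)/def2-SVP, and each other level is a single point on those structures. What does going to another level do to the barrier of this step, and how high is that barrier at each level? Unless something else is named, an energy here is an electronic energy at B3LYP-D3(BJ)/def2-SVP in the gas phase and a barrier is counted from the reactant at its lowest located minimum.

The first other level is B3LYP/6-31G(d). Going from B3LYP-D3(BJ)/def2-SVP to B3LYP/6-31G(d)//B3LYP-D3(BJ)/def2-SVP, in electronic energy in the gas phase, moves the barrier, counted from the reactant at its lowest located minimum, by 0.0 kcal/mol: the two values count as about the same. The second is B3LYP-D3(BJ)/def2-TZVP. Going from B3LYP-D3(BJ)/def2-SVP to B3LYP-D3(BJ)/def2-TZVP//B3LYP-D3(BJ)/def2-SVP, in electronic energy in the gas phase, moves the barrier, counted from the reactant at its lowest located minimum, by 0.9 kcal/mol: the two values count as about the same.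

Now the barriers themselves, starting from the level of the optimisation. The saddle point of this step stands at an 8.1 kcal/mol barrier above the reactant at its lowest located minimum, in electronic energy at B3LYP-D3(BJ)/def2-SVP in the gas phase. The next value in the series is an 8.1 kcal/mol barrier above the reactant at its lowest located minimum, in electronic energy at B3LYP/6-31G(d)//B3LYP-D3(BJ)/def2-SVP in the gas phase. The series closes with a 9.0 kcal/mol barrier above the reactant at its lowest located minimum, in electronic energy at B3LYP-D3(BJ)/def2-TZVP//B3LYP-D3(BJ)/def2-SVP in the gas phase.

What separates the two ends of the step, the open chain and the ring? The calculation arrives at a -44.2 kcal/mol reaction energy between the reactant and the product, each at its lowest located minimum, in electronic energy at B3LYP-D3(BJ)/def2-SVP in the gas phase. Beside it stands a -46.6 kcal/mol reaction energy between the reactant and the product, each at its lowest located minimum, in electronic energy at B3LYP/6-31G(d)//B3LYP-D3(BJ)/def2-SVP in the gas phase. The third value is a -41.4 kcal/mol reaction energy between the reactant and the product, each at its lowest located minimum, in electronic energy at B3LYP-D3(BJ)/def2-TZVP//B3LYP-D3(BJ)/def2-SVP in the gas phase.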